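`Clc1ccc(/[CH:3]=[CH:5]\[CH2:7][O:1][C:4]#[N:2])cc1`

A chlorophenyl ring sits on C3, which is double-bonded to C5. C5 carries C7, a methylene carbon, and C7 bears O1 of the cyanate group. O1 is joined to C4, which is triple-bonded to N2. The reaction to be read is `Clc1ccc(/[CH:3]=[CH:5]\[CH2:7][O:1][C:4]#[N:2])cc1>>Clc1ccc([C@H:3]([N:2]=[C:4]=[O:1])[CH:5]=[CH2:7])cc1`. In the product C3 carries the chlorophenyl ring, the isocyanate nitrogen and a vinyl group. As drawn, N2-C3 forms and O1-C7 breaks. C5-C3 drops to a single bond and C4-N2 to a double bond, while C7-C5 and C4-O1 each rise to a double bond. At the transition state the reacting atoms form a ring of six atoms. The step drawn here, read from left to right, is a [3,3]-sigmatropic rearrangement of an allylic cyanate or thiocyanate to an isocyanate or isothiocyanate.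

The forecaster reasoned that the nitrogen end should be an accessible terminus. The forecaster judged the allylic O1-C7 bond weak and long. It reasoned that the aryl ring on C3 would stabilise any positive character developing there. It argued that the substituent on the carbon receiving the new bond might raise the barrier slightly. Its figure for the barrier would rest on these points. For the reaction energy the forecaster argued that the isocyanate linkage should be intrinsically far more stable than the cyanate linkage. That alone would strongly favour the product. It reasoned that the product would give up conjugation between the alkene and the chlorophenyl ring. It thought the new bond to a benzylic carbon would be slightly weakened. The net step should still run clearly downhill.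

For the energies that now enter, unless something else is named, barriers are counted from the reactant at its lowest located minimum and given in electronic energy, in the gas phase, at ωB97M-V/def2-TZVP//B3LYP-D3(BJ)/def2-SVP. The calculation finds a barrier that comes to 19.2 kcal/mol above the reactant at its lowest located minimum, in electronic energy at ωB97M-V/def2-TZVP//B3LYP-D3(BJ)/def2-SVP in the gas phase. The blind forecast of 23.0 kcal/mol for the barrier in electronic energy above the reactant at its lowest located minimum at ωB97M-V/def2-TZVP//B3LYP-D3(BJ)/def2-SVP in the gas phase was 3.8 kcal/mol too high.

The same saddle point can be quoted in other kinds of energy. The first correction yields a barrier that comes to 17.8 kcal/mol above the reactant at its lowest located minimum, in electronic energy with zero-point energy at ωB97M-V/def2-TZVP//B3LYP-D3(BJ)/def2-SVP in the gas phase. The next kind of energy brings a barrier that comes to 17.5 kcal/mol above the reactant at its lowest located minimum, in enthalpy at ωB97M-V/def2-TZVP//B3LYP-D3(BJ)/def2-SVP in the gas phase. Free energy comes with a barrier that comes to 18.7 kcal/mol above the reactant at its lowest located minimum, in free energy (harmonic, 1 atm) at ωB97M-V/def2-TZVP//B3LYP-D3(BJ)/def2-SVP in the gas phase. The treatment of the low modes brings a barrier that comes to 18.2 kcal/mol above the reactant at its lowest located minimum, in free energy (low modes after Grimme, 1 atm) at ωB97M-V/def2-TZVP//B3LYP-D3(BJ)/def2-SVP in the gas phase. The standard state of a dissolved species is the reference concentration to which its free energy is referred. For the molar reference the calculation has a barrier that comes to 18.7 kcal/mol above the reactant at its lowest located minimum, in free energy (harmonic, 1 M) at ωB97M-V/def2-TZVP//B3LYP-D3(BJ)/def2-SVP in the gas phase and a barrier that comes to 18.2 kcal/mol above the reactant at its lowest located minimum, in free energy (low modes after Grimme, 1 M) at ωB97M-V/def2-TZVP//B3LYP-D3(BJ)/def2-SVP in the gas phase.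

Now the level of theory. On the geometries optimised at B3LYP-D3(BJ)/def2-SVP, the saddle point's and those of the minima on both sides, the barrier in electronic energy above the reactant at its lowest located minimum in the gas phase comes to 14.4 kcal/mol at B3LYP-D3(BJ)/def2-SVP, 18.1 kcal/mol at PBE0-D3(BJ)/def2-SVP, 16.0 kcal/mol at PBE0-D3(BJ)/def2-TZVP, 21.6 kcal/mol at ωB97X-D/def2-SVP and 19.2 kcal/mol at ωB97M-V/def2-TZVP. Read as shifts, going from B3LYP-D3(BJ)/def2-SVP to PBE0-D3(BJ)/def2-SVP//B3LYP-D3(BJ)/def2-SVP, in electronic energy in the gas phase, raises the barrier, counted from the reactant at its lowest located minimum, by 3.7 kcal/mol. Likewise, going from B3LYP-D3(BJ)/def2-SVP to PBE0-D3(BJ)/def2-TZVP//B3LYP-D3(BJ)/def2-SVP, in electronic energy in the gas phase, raises the barrier, counted from the reactant at its lowest located minimum, by 1.6 kcal/mol. Going from B3LYP-D3(BJ)/def2-SVP to ωB97X-D/def2-SVP//B3LYP-D3(BJ)/def2-SVP, in electronic energy in the gas phase, raises the barrier, counted from the reactant at its lowest located minimum, by 7.2 kcal/mol.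

The path ends with a reaction energy of -25.9 kcal/mol between the minima at the two ends of the path, in electronic energy at ωB97M-V/def2-TZVP//B3LYP-D3(BJ)/def2-SVP in the gas phase. The geometry's own method gives a reaction energy of -28.5 kcal/mol between the minima at the two ends of the path, in electronic energy at B3LYP-D3(BJ)/def2-SVP in the gas phase. The calculation also has a reaction energy of -25.1 kcal/mol between the reactant and the product, each at its lowest located minimum, in electronic energy at ωB97M-V/def2-TZVP//B3LYP-D3(BJ)/def2-SVP in the gas phase. The blind forecast of -23.0 kcal/mol for the reaction energy in electronic energy between the reactant and the product, each at its lowest located minimum at ωB97M-V/def2-TZVP//B3LYP-D3(BJ)/def2-SVP in the gas phase was 2.1 kcal/mol too high.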